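Exam question: which atoms change partners in `CC(=O)c1ccc([CH2:5][CH2:4][S@:9](C)=[O:6])cc1>>CC(=O)c1ccc([CH:5]=[CH2:4])cc1.C[S:9][OH:6]`, and what does each molecule become? The step drawn here, read from left to right, is a sulfoxide syn elimination. The bond to be made is H5-O6, and the bonds to be broken are H5-C5 and C4-S9. The reactant is a sulfoxide: S9 carries a methyl group, O6 and the methylene carbon C4, and it is drawn as a stereocentre. C4 is joined to a second methylene carbon, C5, which stands on a benzene ring with an acetyl group at the para position. H5 is one of the two hydrogens on C5, and O6 is the oxygen on sulfur that receives it. C5-C4 rises to a double bond. The alkene product is para-acetylstyrene, with C4 as its methylene end and C5 bearing one hydrogen and the ring. The sulfur product is methanesulfenic acid: S9 bears the methyl group and O6, and O6 bears the former H5. The sulfur-oxygen bond is drawn double in the reactant and single in this product. Nothing was optimised in a solvent model: the gas-phase geometries are kept, and the energy in such a model is computed on them as they are; all barriers rest on electronic energies from B3LYP-D3(BJ)/def2-SVP; every barrier is taken from the reactant at its lowest located minimum. The barrier of this step is 22.8 kcal/mol in the gas phase, 23.8 kcal/mol in a conductor-like polarizable continuum model of toluene, and the shift is +1.0 kcal/mol. Among the steps counted for the class, 106 in all, the shift of the barrier has +1.1 kcal/mol as its median and +0.4 kcal/mol to +1.6 kcal/mol as the span of eight in ten; this step is one of the counted; it lies within that span. Turning to a further step of this class, its barrier in the gas phase plus 1.1 kcal/mol stands for the one in the conductor-like model of toluene, the margin being 0.7 kcal/mol, the span's greatest distance from the median; the margin is on the shift alone, not on how true the continuum model is; with 0.7 kcal/mol of margin on 1.1 kcal/mol, eight cases of ten share the sign of the shift, while its size runs from +0.4 kcal/mol to +1.6 kcal/mol. For the step at hand, 22.8 kcal/mol plus 1.1 kcal/mol gives 23.9 kcal/mol, while the conductor-like model of toluene gives 23.8 kcal/mol; the gap, 0.1 kcal/mol, lies inside the margin; with nothing added the gap would be 1.0 kcal/mol. On the same geometries the more reliable ωB97M-V/def2-TZVP gives this step a gas-phase barrier of 33.7 kcal/mol.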